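Start with what sits on the atoms that react in `CC[CH2:9][N:6]1[C@H](C)[CH2:3]1>>CC[CH-:9][N+:6]1=[CH:3][C@H]1C.[H][H]`. C9 is the methylene carbon of a propyl chain: it bears H9, a second hydrogen and an ethyl group, and it is bonded to N6. N6 also belongs to a ring of three atoms, the other two being carbons. One of these ring carbons is C3, a methylene carbon that bears H3 and a second hydrogen. The other ring carbon bears a methyl group and one hydrogen. Sorted by what happens to the bonds, this step stands with steps that start from one molecule, from two public data sets, recomputed at one level, in which likewise a hydrogen-hydrogen bond forms, two carbon-hydrogen bonds break and a carbon-nitrogen single bond becomes a double bond. The sorting looks at the changing bonds and at which of them share an atom, at nothing beyond in the molecule; the members hold up to 7 non-hydrogen atoms.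

Now look at your two hydrogens. Where do they start? H9 stands on C9 and H3 stands on C3, two carbons that are both bonded to N6 and have no bond to each other. What happens to them? C9-H9 breaks, C3-H3 breaks, and H9-H3 forms, and that new bond makes a hydrogen molecule. How many molecules do you count on the right, then? Two, from the one on the left. And what is new in the larger product? As drawn, its ring holds a carbon-nitrogen double bond to C3, which now bears one hydrogen. N6 carries a formal positive charge, and C9, also with one hydrogen, carries a formal negative charge.

In this class one molecule passes through the saddle point; its barriers here are measured from the minimum at the reactant end of the path, at B3LYP-D3(BJ)/def2-SVP, on that level's own geometries and harmonic frequencies, the gas ideal at 1 atm, 298.15 K. Zero-point energy, thermal enthalpy and entropy all change on the way up; the first two changes, and minus the temperature times the third, make the electronic barrier a free energy of activation. This step's barrier is 80.0 kcal/mol in electronic energy and 74.0 kcal/mol in free energy: a correction of -6.0 kcal/mol. Four in five of 40 counted steps of the class show a correction from -6.7 kcal/mol to -4.6 kcal/mol, median -5.8 kcal/mol; this step's correction lies inside that range. With 5.8 kcal/mol taken off, the electronic barrier met the barrier in free energy within 1.2 kcal/mol in at least four of five counted steps; the same serves for a further step of the class. On this step the rule predicts 74.2 kcal/mol, the calculation finds 74.0 kcal/mol, 0.2 kcal/mol away, inside the margin.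

How often such an estimate holds was counted on some computed cases of the class; for further cases it may hold less often.

With the geometries unchanged, a better level, ωB97M-V/def2-TZVP, gives this step an electronic barrier of 88.6 kcal/mol.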